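`C=[C:3](/[CH:8]=[CH:6]\C)[CH:4](N)[NH2:7]`

Take the ring of six atoms in which the bonds change at the saddle point, H7, N7, C4, C3, C8 and C6, and find them in the reaction as drawn: `C=[C:3](/[CH:8]=[CH:6]\C)[CH:4](N)[NH2:7]>>[H]/[N:7]=[CH:4]/N.C=[C:3]=[CH:8][CH2:6]C`. What changes in this step is this: a carbon-hydrogen bond forms, a carbon-carbon bond breaks, a hydrogen-nitrogen bond breaks, a carbon-carbon single bond becomes a double bond, a carbon-nitrogen single bond becomes a double bond and a carbon-carbon double bond becomes a single bond; the class of this step holds steps that start from one molecule, taken from two public data sets and computed anew, that share one pattern of such changes with it. Membership goes by the changing bonds and by which of them share an atom, not by what else the molecule bears; the largest member has 10 non-hydrogen atoms.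

What do you have at the start? One open-chain diene, `C=[C:3](/[CH:8]=[CH:6]\C)[CH:4](N)[NH2:7]`. C3 carries a methylene end through a double bond, and a single bond joins it to C8. C8 is double-bonded to C6, which bears one hydrogen and a methyl group. The third substituent on C3 is C4, a carbon with one hydrogen and two amino groups. N7 is the nitrogen of one of these groups, and H7 is one of its two hydrogens.

What happens to H7? It passes from N7 to C6: N7-H7 breaks and C6-H7 forms. And the carbon chain? C4-C3 breaks, which gives two molecules. C4-N7 rises to a double bond, C3-C8 rises to a double bond, and C8-C6 drops to a single bond.

One product is formamidine, `[H]/[N:7]=[CH:4]/N`, where N7 bears one hydrogen and C4 bears a hydrogen and the other amino group. The second is the allene `C=[C:3]=[CH:8][CH2:6]C`: C3 now has two double bonds, to its methylene end and to C8, and C6 has two hydrogens beside its methyl group.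

In this class one molecule passes through the saddle point; its barriers here are measured from the minimum at the reactant end of the path, at B3LYP-D3(BJ)/def2-SVP, gas phase, on that level's own geometries and harmonic frequencies. At absolute zero the vibrations still hold energy, the zero-point energy; its change up to the saddle point corrects the electronic barrier. The electronic barrier of this step, 46.3 kcal/mol, becomes 41.2 kcal/mol with zero-point energy: the correction amounts to -5.1 kcal/mol. 44 steps counted for the class: a median correction of -4.6 kcal/mol, four in five between -5.4 kcal/mol and -3.5 kcal/mol; this step's correction lies inside that range. On a further step of the class take 4.6 kcal/mol off the electronic barrier and keep a margin of 1.1 kcal/mol: that held in at least four of five counted steps. What the median correction gives here, 41.7 kcal/mol, misses the computed 41.2 kcal/mol by 0.5 kcal/mol: inside the margin. With the geometries unchanged, a better level, ωB97M-V/def2-TZVP, gives this step an electronic barrier of 55.0 kcal/mol.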